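Two bonds have to be made in `[cH:9]1[cH:10][n:4][n:8][cH:5][n:2]1.C=CC(=O)[CH:11]=[CH2:6]>>C=CC(=O)[C@H:11]1[C@@H:5]2[N:8]=[N:4][C@@H:10]([CH:9]=[N:2]2)[CH2:6]1`: C10-C6 and C5-C11 are the new bonds, and no bond breaks outright.

The step drawn here, read from left to right, is a Diels-Alder reaction of an azine with an alkene.

On the left stands the azine `[cH:9]1[cH:10][n:4][n:8][cH:5][n:2]1`, a six-membered ring of three carbons and three nitrogens, with its six ring bonds drawn alike. Going round it, the atoms run C9, C10, N4, N8, C5, N2 and back to C9. Each of the three ring carbons carries one hydrogen, and the ring has no substituent anywhere. Its partner is `C=CC(=O)[CH:11]=[CH2:6]`, a ketone with a vinyl group on each side of the carbonyl carbon. One of those two vinyl groups takes part. Its inner carbon, C11, carries one hydrogen and sits directly on the carbonyl carbon, and its outer carbon, C6, is a methylene end with two hydrogens. The carbonyl group and the second vinyl group stay as they are drawn.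

On the azine, the reacting atoms are C5 and C10, which lie opposite each other in the ring. C5 has a nitrogen on each side, N8 and N2. C10 has N4 on one side and C9 on the other. The methylene end C6 goes onto C10, and C11, the carbon bearing the ketone, goes onto C5.

The rest of the bookkeeping is in the ring bonds. C10-N4, N8-C5, C9-C10 and C5-N2 each drops to a single bond. N4-N8 rises to a double bond, and C9-N2 rises to a double bond. On the alkene side, C6-C11 drops to a single bond. All three nitrogens stay in the molecule.

What comes out is the cage `C=CC(=O)[C@@H:11]1[CH2:6][C@@H:10]2[CH:9]=[N:2][C@H:5]1[N:8]=[N:4]2`. C5 and C10 are its two bridgeheads, each still with its hydrogen, and three bridges of two atoms each link them: N8 and N4, N2 and C9, C11 and C6. C6 is now a methylene group between C10 and C11, and C11 carries the ketone with its remaining vinyl group.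

How far a bond has come means the share that it has made of its change in Wiberg bond order between the path's two ends; energies are electronic, at B3LYP-D3(BJ)/def2-SVP, in the gas phase, counted from the complex of the two partners. This step's barrier is 19.7 kcal/mol and its reaction energy -8.6 kcal/mol. The saddle point has C10-C6 at 2.03 Å (bond order 0.46) and C5-C11 at 2.23 Å (bond order 0.33). 42%: so far, on the mean, the two forming bonds have come at the saddle point; over 210 steps of the class, computed alike, the median is 42%, and the middle eight tenths run from 39% to 44%: this step lies inside that span. Of these steps the half with a reaction energy of -7.0 kcal/mol or under has its saddle points at a median of 41%, the other half at 43%: in this class the bonds have come less far at the saddle points of the more downhill steps; this step is of the more downhill half. Three classes, computed alike and ordered by their median reaction energies, each with that median and, behind it, the median of how far the bonds have come at its saddle points: 120 steps of the kind an epoxidation of an alkene by a peracid (the Prilezhaev reaction): -52.6 kcal/mol, 28%; 2,117 steps of the kind a Claisen-type [3,3]-sigmatropic rearrangement of an allyl vinyl or allyl aryl ether, sulfide or amine: -16.3 kcal/mol, 44%; this step's own class, 210 steps: -7.0 kcal/mol, 42%. In this step's class the bonds have come within 3 points of the class's median in eight of ten or more of the steps: so much to allow for on a next step of the class; less far the more downhill that next step is. For steps of this kind the more reliable ωB97M-V/def2-TZVP puts the reaction energy about 6 kcal/mol lower than B3LYP-D3(BJ)/def2-SVP does, which would make it about -15 kcal/mol for this step. At ωB97M-V/def2-TZVP the median reaction energy for this step's class would be about -13 kcal/mol in place of -7.0 kcal/mol.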